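`[BH3-:9][NH3+:4].COc1ccc(/[N:5]=[CH:3]/C)cc1`

Study notes on one step, starting with the groups at the reacting atoms as drawn. C3 bears a methyl group and one hydrogen, and it is double-bonded to N5. N5 bears a para-methoxyphenyl group and has no hydrogen of its own. In the other molecule, B9 and N4 are joined by a single bond and each bears three hydrogens. B9 carries a formal minus charge and N4 a formal plus charge. H4 is one of the three hydrogens on N4, and H9 is one of the three on B9. The imine carries no formal charges. The whole step as drawn: `[BH3-:9][NH3+:4].COc1ccc(/[N:5]=[CH:3]/C)cc1>>[BH2:9][NH2:4].COc1ccc([NH:5][CH2:3]C)cc1`

The step drawn here, read from left to right, is a transfer of two hydrogens from an amine borane to an imine.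

Six named atoms carry the change: B9, N4, H4, H9, C3 and N5. On the nitrogen side of the amine borane, H4-N4 breaks, and H4 ends up on the imine nitrogen, where H4-N5 forms. On the boron side, B9-H9 breaks, and H9 ends up on the imine carbon, where the new bond H9-C3 forms. The two hydrogens leave neighbouring atoms and arrive on neighbouring atoms, with nitrogen passing its hydrogen to nitrogen and boron passing its hydrogen to carbon. C3-N5 drops to a single bond. B9 and N4 stay bonded to each other. As drawn, the methyl group, the aromatic ring and the methoxy group take no part in these changes.

New in the products: C3 now bears two hydrogens beside its methyl group, which makes an ethyl group on N5, and N5 bears one hydrogen beside C3 and the para-methoxyphenyl group. B9 and N4 now bear two hydrogens each, and the formal charges are gone.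

Geometries from B3LYP-D3(BJ)/def2-SVP; on them electronic energies in the gas phase, barriers from the separated molecules. This step's barrier is 10.3 kcal/mol at B3LYP/def2-SVP and 3.3 kcal/mol at B3LYP-D3(BJ)/def2-SVP: it moves by -7.0 kcal/mol. The class's own record, 52 steps computed alike: a median move of -7.4 kcal/mol, eight of ten from -8.0 kcal/mol to -6.5 kcal/mol: this step lies inside that span. What to allow for on a next step of this class computed alike: 0.9 kcal/mol around the barrier at B3LYP/def2-SVP with the class's median added, as in eight of ten or more of these steps. On this step itself 10.3 kcal/mol with the median added gives 2.9 kcal/mol, 0.4 kcal/mol from the 3.3 kcal/mol at B3LYP-D3(BJ)/def2-SVP: within that allowance; taken as it is, the barrier at B3LYP/def2-SVP misses that at B3LYP-D3(BJ)/def2-SVP by 7.0 kcal/mol; this step is one of the 52 steps counted. On the same geometries the more reliable ωB97M-V/def2-TZVP gives this step a barrier of 10.5 kcal/mol.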